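How do I read this step from its structures, and how far apart do two kinds of calculation put its barrier?

Start with the reaction as drawn: `O=[C:1]=[CH:4]Br.C1C[CH:5]=[CH:2]O1>>O=[C:1]1[C@H:4](Br)[C@@H:2]2OCC[C@H:5]12`. As drawn, from left to right, this step is a [2+2] cycloaddition of a ketene with an alkene to a cyclobutanone.

Now look at what sits on the reacting atoms. The left-hand molecule is bromoketene, `O=[C:1]=[CH:4]Br`. Its central carbon, C1, carries the oxygen by a double bond and is joined to C4 by a second double bond. C4 bears one bromine and one hydrogen. The other molecule, `[CH:5]1=[CH:2]OCC1`, is a five-membered cyclic ether with one carbon-carbon double bond in the ring. C5 and C2 are the two ends of that double bond, and each bears one hydrogen. C2 is bonded directly to the ring oxygen. C5 is bonded to a ring methylene group, and a second methylene group links that one to the oxygen.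

Two bonds form between the molecules. The new bond C4-C2 joins the bromine-bearing end of the ketene to the alkene carbon on the ring oxygen. The new bond C1-C5 joins the central ketene carbon to the alkene carbon on the methylene group. C4-C1 drops to a single bond, and C5-C2 drops to a single bond. The carbon-oxygen double bond at C1 and the carbon-bromine bond at C4 stand on both sides of the arrow.

What is new in the product, `O=[C:1]1[C@H:5]2CCO[C@H:2]2[C@H:4]1Br`, is a cyclobutanone ring fused to the five-membered ring of the ether, the two rings sharing one carbon-carbon bond. As drawn, C2, C4 and C5 each carry a defined configuration.

Counted from the complex of the two partners: electronic energies, gas phase, geometries from B3LYP-D3(BJ)/def2-SVP throughout. The two molecules first bind to a complex that lies 5.8 kcal/mol below them at B3LYP-D3(BJ)/def2-SVP; from the separated molecules the saddle point stands at 1.2 kcal/mol: the barriers here count from the complex, where the climb starts. Keep basis-set superposition in mind: with a double-zeta basis, partners that sit close use each other's basis functions, so the complex and the saddle point both come out a few kcal/mol too low relative to the separated molecules. From B3LYP-D3(BJ)/def2-SVP to ωB97M-V/def2-TZVP this step's barrier goes from 7.0 kcal/mol to 10.4 kcal/mol: by +3.4 kcal/mol. Eight of ten of the 94 steps of its class computed alike show a move between +2.8 kcal/mol and +5.1 kcal/mol, with a median of +3.8 kcal/mol: this step lies inside that span. In eight of ten or more of these steps the class's median, added to the barrier at B3LYP-D3(BJ)/def2-SVP, gave the barrier at ωB97M-V/def2-TZVP to within 1.3 kcal/mol: on a next step of the class computed alike allow for that much. On this step itself 7.0 kcal/mol with the median added gives 10.8 kcal/mol, 0.4 kcal/mol from the 10.4 kcal/mol at ωB97M-V/def2-TZVP: within that allowance; taken as it is, the barrier at B3LYP-D3(BJ)/def2-SVP misses that at ωB97M-V/def2-TZVP by 3.4 kcal/mol; this step is one of the 94 steps counted.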